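What could the forecaster see, and what could it not? It had the drawn structures and the list of changing bonds, and it had no computed number. What was drawn is this: `[c:9]1(ccc([c:5](OC)[cH:1]1)-c1noc(c1)-c1cccc(c1)/C(N)=N/[H])/C(N)=N/[H].[CH3:3]>>[H]/N=C(\N)c1cccc(c1)-c1cc(C2C=C[C:9]([C@H:1]([C:5]=2OC)[CH3:3])/C(N)=N/[H])no1`. The drawing shows an addition of a small carbon radical to a ring carbon of a six-membered aromatic ring. Which atoms have to be watched? C3 is the methyl carbon. C1 is a ring carbon with one hydrogen, lying between C5, which carries the methoxy group, and C9, which carries an amidine group. In the product C1 holds C3 as well as its hydrogen. C1-C3 is the one bond that forms, and C1-C9 and C5-C1 each drop to a single bond.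

How high should the barrier be from the structures alone? The forecaster reasoned that spin spreading onto the amidine group on C9 should lower the barrier. It thought that long-range attraction between the radical and the large molecule should lower it further. The forecaster judged that the substituents flanking C1 would push the other way only mildly. The forecaster concluded that the two helping effects should outweigh that cost. How long should the forming bond be? The forecaster expected an early transition state that would leave C1-C3 long.

Before any of this can be tested, one has to ask what the numbers stand on. Gas-phase electronic energy is meant, measured from the isolated molecules. A neural network potential named OrbMol v2 gave energies and geometries.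

What does the addition cost? The climb comes out as a barrier of 6.1 kcal/mol. The blind guess of 7.0 kcal/mol for the barrier proved 0.9 kcal/mol too high. The barrier comes from a single initial conformer.

How do the two sides of the step compare? Between them the computation yields a -20.1 kcal/mol reaction energy, between the separate, relaxed molecules of the two sides.

What happens in the ring itself? The optimised structures have C1-C9 at 1.39 Å at the reactant end of the path, C1-C9 at 1.41 Å in the transition state and C1-C9 at 1.50 Å in the path's last minimum. Beside these stand C5-C1 at 1.39 Å at the path's reactant end, C5-C1 at 1.41 Å in the transition state and C5-C1 at 1.50 Å at the product end.

What remains to be known is the new bond itself. The computed geometries have a C1-C3 separation of 1.55 Å at the product end and C1-C3 at 2.22 Å in the transition structure. The forecast of 2.29 Å for C1-C3 turned out 0.07 Å too long. The potential mimics ωB97M-V with def2-TZVPD. To match DFT on similar steps, the energy of the separated reactants was raised by four tenths of a kcal/mol.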